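What sits on the reacting atoms of `CCOC(=O)[N-:3]/[N+:9](C)=[N:1]/C.C[C:6]#[CH:7]>>CCOC(=O)[N:3]1[N:9](C)[N:1](C)[CH:7]=[C:6]1C`? N3 carries the ethoxycarbonyl group and a formal negative charge. N9 carries a methyl group and a formal positive charge, and N1 carries a methyl group. On the alkyne, C7 bears a hydrogen and C6 a methyl group. N1-C7 and N3-C6 form as new bonds, and N1-N9 drops to a single bond. The triple bond C7-C6 ends as a double bond in a ring of five atoms. As drawn, from left to right, this step is a 1,3-dipolar cycloaddition of an azimine to an alkyne.

How high should the barrier be? From the structures the forecaster reasoned that the ester group would damp the dipole. It also reasoned that the unactivated alkyne would offer a moderate orbital match. The forecaster expected an ordinary geometrical price for bending the alkyne and pyramidalizing the dipole ends. And how much energy should the step release? The forecaster reasoned that two strong sigma bonds would replace one alkyne pi bond and one weak nitrogen-nitrogen pi bond. It assumed that the azimine would give up little stabilization. The forecaster concluded that the step would be strongly exothermic.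

Any number needs a convention first. Energies are given in electronic energy at ωB97M-V/def2-TZVP//B3LYP-D3(BJ)/def2-SVP in the gas phase, unless something else is named, and a barrier is counted from the separated molecules. The calculation arrives at a barrier of 12.1 kcal/mol in electronic energy above the separated molecules at ωB97M-V/def2-TZVP//B3LYP-D3(BJ)/def2-SVP in the gas phase. The blind forecast of 18.0 kcal/mol for the barrier in electronic energy above the separated molecules at ωB97M-V/def2-TZVP//B3LYP-D3(BJ)/def2-SVP in the gas phase was 5.9 kcal/mol too high.

Is that the quantity to quote once the nuclei vibrate? Going from electronic energy to electronic energy with zero-point energy at B3LYP-D3(BJ)/def2-SVP in the gas phase raises the barrier, counted from the separated molecules, by 1.3 kcal/mol. The barrier itself comes to a barrier of 13.4 kcal/mol in electronic energy with zero-point energy above the separated molecules at ωB97M-V/def2-TZVP//B3LYP-D3(BJ)/def2-SVP in the gas phase. The enthalpy of activation is the heat content of the saddle point minus that of the starting molecules, with vibrational and thermal energy included. Going from electronic energy to enthalpy at B3LYP-D3(BJ)/def2-SVP in the gas phase moves the barrier, counted from the separated molecules, by 0.5 kcal/mol, which counts as about the same. The count then stands at a barrier of 12.6 kcal/mol in enthalpy above the separated molecules at ωB97M-V/def2-TZVP//B3LYP-D3(BJ)/def2-SVP in the gas phase.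

What does free energy add? Going from electronic energy to free energy (harmonic, 1 atm) at B3LYP-D3(BJ)/def2-SVP in the gas phase raises the barrier, counted from the separated molecules, by 13.6 kcal/mol. That corresponds to a barrier of 25.7 kcal/mol in free energy (harmonic, 1 atm) above the separated molecules at ωB97M-V/def2-TZVP//B3LYP-D3(BJ)/def2-SVP in the gas phase. The low modes get their own treatment in a barrier of 25.7 kcal/mol in free energy (low modes after Grimme, 1 atm) above the separated molecules at ωB97M-V/def2-TZVP//B3LYP-D3(BJ)/def2-SVP in the gas phase. The standard state remains to be chosen, and the calculation has a barrier of 23.8 kcal/mol in free energy (low modes after Grimme, 1 M) above the separated molecules at ωB97M-V/def2-TZVP//B3LYP-D3(BJ)/def2-SVP in the gas phase.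

From where should the count start? The complex of the two partners offers a second zero, with a barrier of 19.3 kcal/mol in electronic energy above the complex of the two partners at ωB97M-V/def2-TZVP//B3LYP-D3(BJ)/def2-SVP in the gas phase. The same zero also carries a barrier of 21.4 kcal/mol in free energy (low modes after Grimme, 1 atm) above the complex of the two partners at ωB97M-V/def2-TZVP//B3LYP-D3(BJ)/def2-SVP in the gas phase.

Where does the step lead? The path ends with a reaction energy in electronic energy between the minima at the two ends of the path at ωB97M-V/def2-TZVP//B3LYP-D3(BJ)/def2-SVP in the gas phase that comes to -47.6 kcal/mol. The geometry method has a reaction energy in electronic energy between the minima at the two ends of the path at B3LYP-D3(BJ)/def2-SVP in the gas phase that comes to -47.5 kcal/mol. The separated molecules give a reaction energy in electronic energy between the separate, relaxed molecules of the two sides at ωB97M-V/def2-TZVP//B3LYP-D3(BJ)/def2-SVP in the gas phase that comes to -62.3 kcal/mol. The blind forecast of -45.0 kcal/mol for the reaction energy in electronic energy between the separate, relaxed molecules of the two sides at ωB97M-V/def2-TZVP//B3LYP-D3(BJ)/def2-SVP in the gas phase was 17.3 kcal/mol too high.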